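Which bonds have to be made and broken between the labelled atoms of `CO[C:6](=[O:2])[N-:3][N+:9]#[C:7]c1cccc(C#N)c1>>CO[c:6]1[o:2][c:7](-c2cccc(C#N)c2)[n:9][n:3]1`, and what is each molecule on the two sides?

As drawn, from left to right, this step is a ring closure of an N-acyl nitrile imine to a 1,3,4-oxadiazole. The ring closes through the carbonyl oxygen of the alkoxycarbonyl group on nitrogen, not through that group's alkoxy oxygen.

One bond has to be made: C7-O2 is the new bond, and it closes the ring. No pair of bonded atoms comes apart in the drawing; what changes elsewhere is the bonding between atoms that stay joined. The molecule on the left is an open chain, a nitrile imine with a formal negative charge on N3 and a formal positive charge on N9. Its acyl group on N3 is a methoxycarbonyl group, in which C6 is the carbonyl carbon and O2 the carbonyl oxygen. C7, the carbon end of the nitrile imine, bears a phenyl ring with a cyano group in the meta position. The molecule on the right is a neutral oxadiazole, with neither formal charge left. Its ring is five-membered and holds one oxygen atom and two nitrogen atoms. Written with localised single and double bonds, that ring gives each changing bond a plain description. C6-O2, the carbonyl double bond on the left, drops to a single bond. N3-C6, a single bond on the left, rises to a double bond. C7-N9 is drawn triple on the left and double on the right. C6 bears the methoxy group on both sides of the arrow, now as a ring carbon next to O2.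

Throughout this class one molecule becomes another; each reaction energy is the difference between the reactant and the product, each at its lowest located minimum: what the product side has, less what the reactant side has; energies, geometries and harmonic frequencies alike come from B3LYP-D3(BJ)/def2-SVP, gas phase. In electronic energy the reaction energy is -25.5 kcal/mol, with zero-point energy -23.8 kcal/mol: this step's correction comes to +1.7 kcal/mol. Zero-point energy is what vibrations hold even at absolute zero; no molecule is gained or lost here, so the correction reflects stiffer or softer vibrations, not more or fewer of them. Leaving the class aside and counting all 14,077 computed steps in which one molecule becomes another, none larger than 26 non-hydrogen atoms, the correction has a median of 0.0 kcal/mol, and four in five lie between -0.9 kcal/mol and +1.8 kcal/mol; for any such step of a class not counted here the electronic reaction energy stands as the estimate; margin 1.8 kcal/mol. For the 134 steps counted in this class alone the correction has a median of +1.6 kcal/mol and spans +1.5 kcal/mol to +1.9 kcal/mol in four cases of five; this step's own correction lies inside that range. The finer rule puts the reaction energy with zero-point energy of a further step of the class at its electronic reaction energy plus 1.6 kcal/mol, margin 0.3 kcal/mol, as far as that range reaches from the median; what the margin covers is the correction's spread, not the error of a reaction energy. This step by the coarser rule: -25.5 kcal/mol unchanged, against -23.8 kcal/mol from the calculation, a gap of 1.7 kcal/mol, inside that rule's margin of 1.8 kcal/mol. By the class's rule the estimate is -25.5 kcal/mol plus 1.6 kcal/mol, or -23.9 kcal/mol: a gap of 0.1 kcal/mol to the computed -23.8 kcal/mol, inside that rule's margin of 0.3 kcal/mol; here the class's rule comes nearer. B3LYP-D3(BJ)/def2-SVP puts this step's electronic reaction energy too high: on the same geometries ωB97M-V/def2-TZVP gives -35.6 kcal/mol.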